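`c1cc2c(cn1)[C:7](=[O:8])CCC2.[FeH2:1]<-1<-2(<-[C-]#[O+])<-[P:5](C(C)C)(C(C)C)CC[NH:6]1CC[P:9]2(C(C)C)C(C)C>>[FeH+:1]<-1<-2(<-[P:9](CC[NH:6]1CC[P:5]2(C(C)C)C(C)C)(C(C)C)C(C)C)<-[C-]#[O+].c1cc2c(cn1)[C@@H:7]([O-:8])CCC2`

You asked what goes on in this step, and the answer starts at the far end of the ketone, at the pyridine nitrogen. Walk round the pyridine ring to the fused carbon that carries C7. C7 holds O8 as a carbonyl group and sits in a saturated carbon ring fused onto the pyridine. The other molecule begins at H6, which sits on N6, and N6 is bonded to Fe1. Ethylene chains lead from N6 to P5 and to P9, and both phosphorus atoms are bonded to Fe1. H1a and H1b sit on Fe1 as hydrides, and we have reached the metal. At the start Fe1 bears carbon monoxide and an amine pincer with two diisopropylphosphino arms.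

What happens here is the shift of a hydride from a pincer complex of iron to a carbonyl group, as far as the ion pair. As the drawing has it, C7-H1b forms while Fe1-H1b breaks. The origin of both energies and geometries is the neural network potential OrbMol v2. In the final drawing, Fe1 carries the positive charge, O8 carries the negative one, and C7 is a stereocentre.

The drawing leaves some questions open. How do the partners lie at the outset? At the start the two molecules form one complex. Which spin state does the iron complex take? All three points were computed with paired spins, as a singlet. How long are the bonds at the two ends? Bond lengths at the start and the end are left out, as too few were checked.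

What does the moving hydrogen look like at the top? C7-H1b measures 1.58 Å at the top, while Fe1-H1b measures 1.69 Å at the top. What are N6, H6 and O8 doing there? At the top N6-H6 reads 1.04 Å, and O8···H6 stands at 1.68 Å at the top. O8-C7 is 1.26 Å at the top. And what holds the iron at that point? Fe1-N6 is 2.06 Å at the top, and Fe1-H1a comes to 1.52 Å at the top. At the top Fe1-P5 comes to 2.22 Å, and Fe1-P9 is 2.21 Å at the top.

Does H1b part from the iron at the finish? The drawing omits it, but at the end H1b is still held by Fe1 as well. Where do H6 and the ions end up? At the end H6 is still on N6 and holds O8, and the two ions lie together as a pair.

Now for the energies. OrbMol v2 was fitted to ωB97M-V/def2-TZVPD, and a small network trained at this level on similar steps corrected its electronic energies. Zero-point energy is missing from the electronic energies, while a hydrogen moves in this step. The scale is gas-phase electronic energy, from the starting minimum. The step then demands a climb of 10.6 kcal/mol to the saddle point. The barrier is counted from one arrangement and conformer of the partners, and a lower one is not ruled out. The second minimum sits 7.3 kcal/mol above the first. The earlier and later steps of the cycle were not calculated.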